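Begin at the reactant end of the path, before any bond has started to change. The whole step stands in one line: `N#CC[C:3](COC/[CH:9]=[CH:1]/[CH:7]=[CH2:4])=[CH2:2]>>N#CC[C@@:3]12COC[C@H:9]1[CH:1]=[CH:7][CH2:4][CH2:2]2`. The step drawn here, read from left to right, is an intramolecular Diels-Alder reaction.

What do you have on the left of the arrow? A single open chain, with no ring anywhere in it. Four carbons lie in a row at one end of that chain: C9, C1, C7 and C4. They carry two double bonds, C1-C9 and C4-C7, with the single bond C7-C1 between them. That is the diene. C4 is a bare methylene end, with two hydrogens and no substituent. C9 carries one hydrogen and a methylene group, and that methylene leads on to the ether oxygen. Past the oxygen comes another methylene, and this one is attached to C3.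

What sits on C3? Three things: the double bond to C2, the methylene of the ether link, and a cyanomethyl group, which is a methylene carrying the cyano group. C2 is again a bare methylene end. The alkene C2-C3 therefore belongs to the same molecule as the diene, joined to it by a three-atom link of carbon, oxygen and carbon.

Which bonds change? Two new bonds form. C4-C2 joins the two methylene ends, and C9-C3 joins the carbon bearing the ether link on the diene side to the carbon bearing the cyanomethyl group. Three bonds drop to a single bond: C1-C9, C4-C7 and C2-C3. C7-C1 rises to a double bond.

And on the right of the arrow? Two fused rings. The six-membered carbon ring runs C3, C2, C4, C7, C1, C9 and back to C3, and its one double bond is C7-C1. The five-membered ring holds the ether oxygen, its two methylenes, C3 and C9. The two rings share the new bond C9-C3. C9 keeps its one hydrogen. C3 bears no hydrogen: its four neighbours are C2, C9, a ring methylene and the cyanomethyl group. The cyano group stands as drawn on both sides, one methylene away from C3.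

At B3LYP-D3(BJ)/def2-SVP in the gas phase: electronic energies, counted from the minimum at the reactant end of the path; a bond's progress is the share made of its change in Wiberg bond order between the path's two ends. This step's barrier is 17.9 kcal/mol and its reaction energy -35.3 kcal/mol. At the saddle point C4-C2 measures 2.27 Å (bond order 0.38) and C9-C3 measures 2.24 Å (bond order 0.32). 35%: so far, on the mean, the two forming bonds have come at the saddle point; over 166 steps of the class, computed alike, the median is 35%, and the middle eight tenths run from 33% to 38%: this step lies inside that span. Cut in two at their median reaction energy, -36.3 kcal/mol, these steps part so: the more downhill half has its saddle points at a median of 34%, the other half at 37%: in this class the bonds have come less far at the saddle points of the more downhill steps; this step is of the less downhill half. The 87 classes computed alike, cut in three by their median reaction energies: in the most downhill third (-107.9 kcal/mol to -31.5 kcal/mol) the classes' saddle points lie at a median of 27%, in the middle third at 39%, in the third at the uphill end (-9.5 kcal/mol to +39.7 kcal/mol) at 51%; this step's class, at -36.3 kcal/mol, is of the first third; for related steps textbooks know this direction, the more downhill the earlier the saddle point, as the Hammond postulate. On a next step of this step's class allow for 3 points to either side of the class's median: eight of ten or more of its steps lie within that; less far the more downhill that next step is.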